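Study notes, one pair. The cyanomethyl member: `C[N+:8](=[CH2:2])[N-:5]C(=O)C(F)(F)F.N#CC[C:1]#[CH:9]>>C[N:8]1[CH2:2][C:1](CC#N)=[CH:9][N:5]1C(=O)C(F)(F)F`. The 4-bromophenyl member: `C[N+:8](=[CH2:2])[N-:5]C(=O)C(F)(F)F.Brc1ccc([C:1]#[CH:9])cc1>>C[N:8]1[CH2:2][C:1](c2ccc(Br)cc2)=[CH:9][N:5]1C(=O)C(F)(F)F`. One class holds both reactions shown: taken from left to right as drawn, either one is a 1,3-dipolar cycloaddition of an azomethine imine to an alkyne.

Same in both: the azomethine imine on the left-hand side, `[CH2:2]=[N+:8](C)[N-:5]C(=O)C(F)(F)F`. Its methylene carbon C2 is double-bonded to N8, N8 carries the formal plus charge and a methyl group, and N5, bonded to N8, carries the formal minus charge and the trifluoroacetyl group. The other molecule on the left is a terminal alkyne in each member, with C1 triple-bonded to C9 and a hydrogen on C9. The right-hand side is one neutral molecule with a five-membered ring. The ring atoms in order: N8, C2, C1, C9, N5. Two bonds are new on that side, in both members: C2-C1 and N5-C9. No link between two atoms is gone. C2-N8 drops to a single bond. C1-C9, triple on the left, is a double bond on the right. The one changed group is the substituent on C1: in the cyanomethyl member a methylene carrying a cyano group, in the 4-bromophenyl member a benzene ring with bromine para to the point of attachment. On each side that group sits on C1 itself, an atom whose bonds change: an alkyne carbon on the left, a ring carbon on the right. The cyano group and the bromine stand further off, with atoms of the group between them and C1.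

The four numbers rest on the structures optimised in the gas phase; reaction energies are ranked with their signs, the more negative being the lower, and not ranked at 1.0 kcal/mol or less apart; neither the kind of energy nor the level changes: each number is an electronic reaction energy at B3LYP-D3(BJ)/def2-SVP; both reaction energies are defined alike: the difference between the separate, relaxed molecules of the two sides, with the left-hand side subtracted. In the gas phase, -62.9 kcal/mol is computed as the reaction energy of the cyanomethyl member, -61.7 kcal/mol as that of the 4-bromophenyl member: the cyanomethyl member is lower in reaction energy by 1.2 kcal/mol. In a conductor-like polarizable continuum model of toluene the reaction energy of the cyanomethyl member is -59.9 kcal/mol and that of the 4-bromophenyl member -58.9 kcal/mol: a difference of 1.0 kcal/mol, too close to call. Subtracting the cyanomethyl member's reaction energy from the 4-bromophenyl member's gives the energy of a formal exchange: the 4-bromophenyl member's reaction forwards, the cyanomethyl member's backwards. The cyanomethyl member's reaction energy shifts by +3.0 kcal/mol between the gas phase and the conductor-like model of toluene; the 4-bromophenyl member's shifts by +2.8 kcal/mol: the difference goes from +1.2 kcal/mol to +1.0 kcal/mol, a change of 0.2 kcal/mol. For this class the count runs over 263 pairs, which draw on 257 reactions: this change of medium shifts a reaction energy by 3.1 kcal/mol and the difference within a pair by 0.3 kcal/mol, median sizes; in eight pairs out of ten the difference changes by at most 0.7 kcal/mol; ranking is possible in the gas phase for 197 pairs: in the conductor-like model of toluene the ranking comes out the same in 191, opposite in none, too close to call in 6; this pair is one of the pairs counted for the class. On a further pair from this class, estimate the difference in the conductor-like model of toluene by the one in the gas phase; eight times out of ten the two lie within 0.7 kcal/mol; of the 197 ranked pairs the ranking survives in 191; for a single reaction energy the median shift is 3.1 kcal/mol: at least twice a difference's 0.3 kcal/mol; whether the continuum model is right in itself, these counts do not say. Held against that rule, this pair's difference changes by 0.2 kcal/mol, within the rule's 0.7 kcal/mol; the ranking that can be given in the gas phase, with the cyanomethyl member lower, is too close to call in the conductor-like model of toluene.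

How often such an estimate holds was counted on some computed cases of the class; for further cases it may hold less often.

With the geometries unchanged, a better level, ωB97M-V/def2-TZVP, gives gas-phase reaction energies of -60.2 kcal/mol for the cyanomethyl member and -58.5 kcal/mol for the 4-bromophenyl member.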